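Read from the left of `C[CH:4]([C:6]#N)[C-:2]=[NH2+:7]>>C/[CH:4]=[C:2](/[C:6]#N)[NH2:7]`, a methyl group, a cyano group and one hydrogen sit on C4, and the neighbouring C2 carries only its bonds to C4 and N7. This step is classed by the bonds that change in it: a carbon-carbon bond forms, a carbon-carbon bond breaks, a carbon-carbon single bond becomes a double bond and a carbon-nitrogen double bond becomes a single bond; the other members are steps that start from one molecule, taken from a public data set and computed anew, that share this pattern. Membership goes by the changing bonds and by which of them share an atom, not by what else the molecule bears; the largest member has 9 non-hydrogen atoms. The reactant is a single molecule with zero net charge, drawn with formal charges on two adjacent atoms: a negative charge on C2 and a positive charge on N7, which carries two hydrogens. C4 is a saturated carbon, joined to C2 by a single bond, and the cyano group is attached to C4 through its carbon, C6. In the step, C4-C6 breaks and C2-C6 forms. At the saddle point, three of the four labelled atoms form a ring, and the other labelled atom lies outside it. C2-N7 drops to a single bond, and C2-C4 rises to a double bond. The product carries zero formal charges. It is an alkene whose new double bond joins C4 to C2: C2 now bears the cyano group and the amino group of N7, and C4 bears the methyl group and one hydrogen, with the methyl and amino groups drawn on the same side of the double bond. One level throughout, B3LYP-D3(BJ)/def2-SVP, gas phase, geometries and harmonic frequencies included; in this class one molecule passes through the saddle point; each barrier is taken from the minimum at the reactant end of the path. The zero-point energy is the vibrational energy left at absolute zero; the saddle point's share less the starting point's is added to the electronic barrier. This step's barrier is 31.9 kcal/mol in electronic energy and 30.2 kcal/mol with zero-point energy: a correction of -1.7 kcal/mol. Over 114 counted steps of the class: a median correction of -1.7 kcal/mol, -2.2 kcal/mol to -1.3 kcal/mol for four in five; this step's correction lies inside that range. With 1.7 kcal/mol taken off, the electronic barrier met the barrier with zero-point energy within 0.5 kcal/mol in at least four of five counted steps; the same serves for a further step of the class. 31.9 kcal/mol less 1.7 kcal/mol leaves 30.2 kcal/mol; computed: 30.2 kcal/mol; the gap, 0.0 kcal/mol, lies inside the margin.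

How often such an estimate holds was counted on some computed cases of the class; for further cases it may hold less often.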